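`C[Si](C)(C)[C@H:8]([CH2:1][CH:7]=[CH2:9])[CH:6]=[CH2:4]>>C[Si](C)(C)/[CH:8]=[CH:6]\[CH2:4][CH2:9][CH:7]=[CH2:1]`

`FC(F)(F)[C@H:8]([CH2:1][CH:7]=[CH2:9])[CH:6]=[CH2:4]>>FC(F)(F)/[CH:8]=[CH:6]\[CH2:4][CH2:9][CH:7]=[CH2:1]`

One class holds both reactions shown: taken from left to right as drawn, either one is a Cope rearrangement.

A single group separates the two structures: the trimethylsilyl member carries a trimethylsilyl group where the trifluoromethyl member carries a trifluoromethyl group. On the left-hand side of each reaction stands an open-chain molecule in which C8 bears that group, one hydrogen, a vinyl unit through C6 and an allyl unit through C1; the vinyl unit holds the C6-C4 double bond, and the allyl unit ends in the C9-C7 double bond. On the right-hand side stands an open-chain molecule with its six chain carbons linked in the sequence C8, C6, C4, C9, C7, C1. The bond changes are the same in both members. The right-hand side has a new bond C9-C4, and C1-C8 is lost. C7-C1 rises to a double bond, as does C8-C6; C9-C7 drops to a single bond, as does C6-C4. The varied group is bonded to C8 on both sides. On the left-hand side, C8 is a stereocentre and one end of the bond that breaks. On the right-hand side, C8 is a doubly bonded carbon at one end of the chain, and the group and C4 stand cis across C8-C6.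

What is compared throughout is the electronic reaction energy in the gas phase; structures are not part of the comparison: reactants and products are those optimised at B3LYP-D3(BJ)/def2-SVP for both levels; for both members the reaction energy is taken between the reactant and the product, each at its lowest located minimum, right-hand side less left-hand side; which member has the lower, that is the more negative, reaction energy is said only for differences above 1.0 kcal/mol.

Taken at M06-2X/def2-TZVP, the reaction energy is -0.4 kcal/mol in the trimethylsilyl member's case and 2.8 kcal/mol in the trifluoromethyl member's: the trimethylsilyl member is lower in reaction energy by 3.2 kcal/mol.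

The trimethylsilyl member's reaction energy at ωB97M-V/def2-TZVP amounts to -0.4 kcal/mol, the trifluoromethyl member's to 2.6 kcal/mol; the difference comes to 3.0 kcal/mol, and the lower value belongs to the trimethylsilyl member.

Run the trifluoromethyl member's reaction forwards and the trimethylsilyl member's backwards, on paper: the energy of that exchange is the trifluoromethyl member's reaction energy less the trimethylsilyl member's.

Putting ωB97M-V/def2-TZVP in place of M06-2X/def2-TZVP shifts the trimethylsilyl member's reaction energy by 0.0 kcal/mol and the trifluoromethyl member's by -0.2 kcal/mol; the difference between the two changes by 0.2 kcal/mol, from +3.2 kcal/mol to +3.0 kcal/mol.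

Within the class (247 counted pairs from 191 reactions), 0.4 kcal/mol is the median size of a difference's change, 0.4 kcal/mol that of a reaction energy's shift; in eight pairs out of ten the change is 0.7 kcal/mol or less; 178 pairs can be ranked at M06-2X/def2-TZVP, and at ωB97M-V/def2-TZVP the ranking is unchanged in 159, reversed in none and lost, as too close, in 19; this pair is part of that count.

Given a further pair from this class, the difference at M06-2X/def2-TZVP serves as the estimate at ωB97M-V/def2-TZVP, to within 0.7 kcal/mol eight times out of ten; the lower member stays the lower in 159 of 178 pairs that can be ranked; single reaction energies are shifted no more than differences in this class: 0.4 kcal/mol against 0.4 kcal/mol in the median; the 0.7 kcal/mol reflects how the differences scatter, not how accurate either level is.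

This pair: a change of 0.2 kcal/mol in the difference, within the 0.7 kcal/mol that covers eight pairs in ten; the ranking is the same both times: the trimethylsilyl member lies lower at M06-2X/def2-TZVP and at ωB97M-V/def2-TZVP.

How often such an estimate holds was counted on some computed cases of the class; for further cases it may hold less often.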